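The forecaster in this case had the structures, the bonds that change, the level and the medium in front of it, and it had no number from the calculation: no energy, no length and no bond order. The step under discussion is `FC(F)(F)[C@@H:1]([CH:9]=[CH2:8])[CH2:4][C:6](c1ccccc1)=[CH2:7]>>FC(F)(F)/[CH:1]=[CH:9]\[CH2:8][CH2:7][C:6](c1ccccc1)=[CH2:4]`. The step drawn here, read from left to right, is a Cope rearrangement. In the drawing, C1 carries the trifluoromethyl group and C6 carries the phenyl group. C1-C4 breaks and a new bond C8-C7 forms. C9-C1 rises to a double bond, as does C4-C6, while C8-C9 and C6-C7 each drop to a single bond. The six carbons C8, C9, C1, C4, C6 and C7 make up the ring of reacting atoms at the transition state, and the shape of that ring is a boat. The height of the barrier and the lengths at the saddle point cannot be read from the drawing, and these had to be reasoned out.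

The forecaster reasoned that the bare diene should need more energy on a boat path than on a chair path, because its allyl fragments would lie eclipsed. The forecaster expected the phenyl group on C6 to stabilise radical character on that carbon, and that should bring the barrier down. The forecaster expected the trifluoromethyl group on C1 to weaken C1-C4 slightly, so the cleavage of that bond should run ahead of the formation of C8-C7. The forecaster concluded that the breaking bond should be the shorter of the two at the saddle point. It reasoned that the changes in bond order should stay roughly balanced, which would give a central transition state. The forecaster concluded with one figure for the barrier and one length for each reacting bond.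

Turning to the calculation, the level is ωB97M-V/def2-TZVP//B3LYP-D3(BJ)/def2-SVP in the gas phase and the energies are given in enthalpy, unless something else is named; a barrier is counted from the reactant at its lowest located minimum. Between the two sides of the step stands a 4.7 kcal/mol reaction energy in enthalpy between the separate, relaxed molecules of the two sides at ωB97M-V/def2-TZVP//B3LYP-D3(BJ)/def2-SVP in the gas phase. The computed climb is a 45.2 kcal/mol barrier in enthalpy above the reactant at its lowest located minimum at ωB97M-V/def2-TZVP//B3LYP-D3(BJ)/def2-SVP in the gas phase. The blind forecast of 36.0 kcal/mol for the barrier in enthalpy above the reactant at its lowest located minimum at ωB97M-V/def2-TZVP//B3LYP-D3(BJ)/def2-SVP in the gas phase was 9.2 kcal/mol too low.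

The geometry of the saddle point comes next. For the forming bond the calculation has C8-C7 at 1.55 Å at the product end of the path and C8-C7 at 2.16 Å at the transition state. The forecast of 2.20 Å for C8-C7 was 0.04 Å too long, which counts as a hit. The breaking bond shows C1-C4 at 1.55 Å at the reactant end of the path and C1-C4 at 2.21 Å at the transition state. The forecast of 2.05 Å for C1-C4 was 0.16 Å too short.

For the electronic description that comes now, charges are IAO charges and bond orders are Wiberg bond orders in the IAO basis, at B3LYP-D3(BJ)/def2-SVP. The two reacting bonds have a C8-C7 bond order of 0.43 at the transition state and a C1-C4 bond order of 0.40. On the side of the new double bonds the structure has a C9-C1 bond order of 1.42 and a C4-C6 bond order of 1.42. On the side of the old double bonds it has a C8-C9 bond order of 1.47 and a C6-C7 bond order of 1.41. The carbon bearing the trifluoromethyl group carries -0.15 e on C1 at the reactant end of the path and -0.20 e on C1 at the transition state. Its partner in the breaking bond carries -0.23 e on C4 at the reactant end of the path and -0.26 e on C4 at the transition state.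

How far have the reacting bonds come? C8-C7 has covered 43% of the way to its product bond order, and C1-C4 has covered 59% of the way to its product bond order. The two forming and breaking bonds have made 51% of their change in bond order on average. Alongside this stands a synchronicity of 0.85 at the transition state. The path has a single stage. On the look of the saddle point, the blind forecast that the transition state would be central holds: the saddle point is central.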